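How do I read this step from its drawing, and what margin do I keep on a further step of the same class?

Take the groups on and next to the reacting atoms as the drawing gives them: `[H]/[N:9]=[C:6](\C)C[NH:1][C:8](=O)O>>C[C@@:6]1([NH:9][C:8](=O)O)C[NH:1]1`. In this step, as in every member of its class, two carbon-nitrogen bonds form, a carbon-nitrogen bond breaks and a carbon-nitrogen double bond becomes a single bond; the members are steps that start from one molecule, all from a public data set and recomputed here. In the steps of one class the same bonds change and the same ones share an atom; the members have at most 10 non-hydrogen atoms.

The reactant is one open chain. C6 carries a methyl group and is double-bonded to N9, which bears one hydrogen. A methylene group links C6 to N1. N1 bears one hydrogen and C8, and C8 is a carbonyl carbon that also bears a hydroxyl group. C6-N9 drops to a single bond. N1-C6 forms and closes a ring of three atoms: N1, C6 and the methylene carbon. In the same step N1-C8 breaks and C8-N9 forms. At the saddle point N1, C6, N9 and C8, the reacting atoms, form a ring of four atoms. In the product, N1 bears one hydrogen beside its two ring bonds, C6 bears the methyl group and N9 beside its two ring bonds, and N9 bears one hydrogen and the carbonyl carbon C8.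

The two barriers told here count from the minimum at the reactant end of the path; in this class one molecule passes through the saddle point; all at B3LYP-D3(BJ)/def2-SVP in the gas phase, the geometries and harmonic frequencies too. At absolute zero the vibrations still hold energy, the zero-point energy; its change up to the saddle point corrects the electronic barrier. This step's barrier: 69.2 kcal/mol in electronic energy, 67.4 kcal/mol with zero-point energy; the correction is -1.8 kcal/mol. Counted over 97 of the class's steps, the correction has a median of -1.9 kcal/mol; the middle four fifths reach from -3.4 kcal/mol to -1.0 kcal/mol; the step told here lies inside that range. The rule to carry over: electronic barrier less 1.9 kcal/mol gives the barrier with zero-point energy, within 1.5 kcal/mol for at least four in five counted steps. Tried on this step: 69.2 kcal/mol with 1.9 kcal/mol taken off comes to 67.3 kcal/mol; the calculation gives 67.4 kcal/mol: 0.1 kcal/mol off, inside the margin.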